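This is the reactant end of the path, before any bond has started to change. What stands there? One molecule, from which the reaction as drawn leads to two: `CC[CH2:4][C:8](=O)[CH:7]=[N+:3]=[N-:2]>>CC[CH2:4][CH:7]=[C:8]=O.[N:3]#[N:2]`. The step drawn here, read from left to right, is a Wolff rearrangement.

What is the reactant? It is an open-chain diazo ketone, `CC[CH2:4][C:8](=O)[CH:7]=[N+:3]=[N-:2]`. Its carbonyl carbon, C8, carries the oxygen and has two carbon neighbours. One is C4, the methylene end of a propyl group. The other is C7, which bears one hydrogen and the diazo group. Within that group, as drawn, C7 is doubly bonded to N3, and N3 is doubly bonded to N2. N3 carries a formal positive charge and N2 a formal negative charge.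

What are the products? One is the ketene `CC[CH2:4][CH:7]=[C:8]=O`, the other dinitrogen, `[N:3]#[N:2]`. In the ketene, C7 still bears its hydrogen, and it is now bonded to C4 and doubly bonded to C8. C8 is doubly bonded to the oxygen as well. The propyl group therefore stands on C7. Dinitrogen consists of N3 and N2, joined by a triple bond. Neither product carries a formal charge.

Which bonds change? C4 is bonded to C8 on the left and to C7 on the right, so the C4-C8 bond breaks and the C4-C7 bond forms. C7 is bonded to N3 on the left and to no nitrogen on the right, so the C7-N3 bond breaks. That makes two bonds that break and one that forms. Two other bonds change their order: C8-C7 rises to a double bond, and N3-N2, drawn double, rises to a triple bond. The carbon-oxygen double bond is drawn alike on both sides.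

What does the step bear at its reacting atoms? C4 bears two hydrogens and an ethyl group, which together with C4 make up the propyl group. C7 bears one hydrogen. C8 bears the carbonyl oxygen. N3 and N2 bear nothing beyond each other and C7. No ring stands in any of the three species as drawn.

A bond's progress is the share made of its change in Wiberg bond order from end to end of the path; the energies, electronic, in the gas phase, at B3LYP-D3(BJ)/def2-SVP, count from the minimum at the reactant end of the path. This step's barrier is 44.1 kcal/mol and its reaction energy -22.8 kcal/mol. The saddle point has C4-C7 at 2.22 Å (bond order 0.18), C4-C8 at 1.59 Å (bond order 0.81) and C7-N3 at 2.18 Å (bond order 0.22). There the three forming and breaking bonds have come 39% of their way on the mean; in its class, 90 steps computed alike, the median is 40% and eight of ten lie between 39% and 41%: this step lies at the lower edge of that span. Cut in two at their median reaction energy, -23.2 kcal/mol, these steps part so: the more downhill half has its saddle points at a median of 40%, the other half at 40%: in this class the two halves do not part clearly; this step is of the less downhill half. The 87 classes computed alike, cut in three by their median reaction energies: in the most downhill third (-107.9 kcal/mol to -31.5 kcal/mol) the classes' saddle points lie at a median of 27%, in the middle third at 39%, in the third at the uphill end (-9.5 kcal/mol to +39.7 kcal/mol) at 51%; this step's class, at -23.2 kcal/mol, is of the middle third; for related steps textbooks know this direction, the more downhill the earlier the saddle point, as the Hammond postulate. On the same geometries the more reliable ωB97M-V/def2-TZVP gives this step a barrier of 33.8 kcal/mol. For steps of this kind ωB97M-V/def2-TZVP puts the reaction energy about 10 kcal/mol lower than B3LYP-D3(BJ)/def2-SVP does, which would make it about -33 kcal/mol for this step. At ωB97M-V/def2-TZVP the median reaction energy for this step's class would be about -33 kcal/mol in place of -23.2 kcal/mol.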